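The forecaster could see two drawn reactants, two drawn products and the list of changing bonds; it saw no geometry of the saddle point and no energy. The reactants are `[H]/N=[C:9](\C)[N:1](C)C` and `C[O:5][CH3:2]`, the products `C[N:1](C)[CH3:2]` and `[H]/N=[C:9](\C)[O:5]C`. In the reactants N1 is bonded to C9 and carries two methyl groups, while O5 is bonded to the methyl carbon C2. Between the reactant and product pictures C2-N1 forms and O5-C9 forms, whereas C2-O5 breaks and N1-C9 breaks. The four reacting atoms make a ring of four atoms at the transition state.

The forecaster reasoned that no acid, charge or good leaving group assists the exchange, so the barrier should be very high. It reasoned that the methyl group could not be handed over in a collinear backside manner and would have to be transferred at a sharply bent angle. The forecaster argued that the lone pair of N1 is shared with the neighbouring double bond, so that N1 should be a poor nucleophile. For the geometry, the forecaster pictured the methyl group as a flattened, cation-like unit between O5 and N1, and it expected both of its partial bonds to be long. The forecaster thought that C9 could accept O5 by pyramidalising, so that N1-C9 would need only moderate stretching. The forecaster judged the new bond to nitrogen still unformed and the old one only somewhat stretched, and it concluded that the transition state would be central.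

The saddle point and the energies are the RGD1 data set's: electronic energies at B3LYP-D3/TZVP in the gas phase, each side as the set optimised it, each molecule on its own. The set assigned the saddle point to this reaction with a trained classifier and reports no path followed from it at a DFT level. Bond orders (Wiberg, IAO basis) and IAO charges are ours, at B3LYP-D3(BJ)/def2-SVP on the set's geometries.

The geometry of the four-membered ring comes before the energies. At nitrogen, the optimised saddle point has C2-N1 at 2.06 Å at the transition state. The forecast of 2.10 Å for C2-N1 is 0.04 Å longer than the calculated value and counts as a hit. The other bond of the methyl carbon appears as C2-O5 at 2.15 Å. On the amidine side the structure shows N1-C9 at 1.46 Å. For this bond, the forecast of 1.55 Å for N1-C9 is 0.09 Å longer than the calculated value and counts as a hit. The remaining edge of the ring is O5-C9 at 2.30 Å.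

The bond orders say how far each change has come. At the methyl carbon, C2-N1 stands at 43% of its change in bond order, and C2-O5 stands at 57% of its change in bond order. At C9, O5-C9 stands at 11% of its change in bond order, and N1-C9 stands at 19% of its change in bond order. Over the whole ring, the four forming and breaking bonds have made 33% of their change in bond order on average. As to the position of the saddle point: the blind forecast that the transition state would be central does not hold: this is an early transition state.

Now the energies. The calculation gives a reaction energy that comes to -3.0 kcal/mol. The back reaction meets a 77.6 kcal/mol reverse barrier above the separate products. In the forward direction there is a barrier above the separate reactants that comes to 74.5 kcal/mol. The blind forecast of 80.0 kcal/mol for the barrier lies 5.5 kcal/mol over the calculated value.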